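Let us put the step on the board: `CC(=O)[N-:4]/[N+:8](C)=[N:7]/C.C[C:3](CC#N)=[CH2:6]>>CC(=O)[N:4]1[N:8](C)[N:7](C)[C@@:3](C)(CC#N)[CH2:6]1`. The forecaster thought that N4 would be the nucleophilic end of the three nitrogens and that N7 would have to take up electron density. Now let us read the drawing with care. N4 bears the acetyl group and the formal negative charge. N8 bears a methyl group and the formal positive charge, and N7 bears a methyl group of its own. On the alkene, C3 carries a methyl group and a cyanomethyl group, while C6 is a bare methylene end. Two bonds form, N7-C3 and N4-C6. N7-N8 drops to a single bond, and C3-C6 drops to a single bond. The product is a ring of five atoms. As drawn, from left to right, this step is a 1,3-dipolar cycloaddition of an azimine to an alkene. Partner A is `C/[N:7]=[N+:8](\C)[N-:4]C(C)=O`, which bears N4, N7 and N8, and partner B is `[CH2:6]=[C:3](C)CC#N`, which bears C3 and C6.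

We go back to the forecaster's line of thought. It reasoned that C6 would be the more electrophilic carbon of the alkene, which is probably mistaken, since the bare methylene end of such an alkene is normally the more nucleophilic one. The forecaster concluded that N4-C6 should lead because N4 was the most electron-rich end of the dipole. It argued that N7-C3 should lag and stay long because N7 had to reach the fully substituted carbon. The forecaster guessed a length for each forming bond, with N7-C3 the longer of the two. The forecaster judged that the acetyl group would withdraw some of the charge behind the attack and raise the barrier. It also reasoned that azimines would be reactive dipoles with small frontier gaps. From these two points the forecaster inferred a figure for the barrier above the complex of the partners. The forecaster pictured a central transition state because two bonds were forming with one ahead of the other and both still long.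

Now we turn to the calculation. What follows is electronic energy at B3LYP-D3(BJ)/def2-TZVP on geometries from B3LYP-D3(BJ)/def2-SVP in the gas phase wherever nothing else is named, with each barrier counted from the complex of the two partners. The path computed for this step runs through the endo saddle point. Following the computed route across the board, we see that the path runs in one stage.

How high is the climb? Keeping the structures of the saddle point and of the minima on both sides as B3LYP-D3(BJ)/def2-SVP gave them, the barrier in electronic energy above the complex of the two partners in the gas phase is 15.2 kcal/mol at B3LYP-D3(BJ)/def2-SVP, 15.5 kcal/mol at B3LYP-D3(BJ)/6-31G(d), 17.8 kcal/mol at M06-2X/6-31G(d), 21.0 kcal/mol at ωB97M-V/def2-TZVP and 19.0 kcal/mol at B3LYP-D3(BJ)/def2-TZVP. The blind forecast of 18.0 kcal/mol for the barrier in electronic energy above the complex of the two partners at B3LYP-D3(BJ)/def2-TZVP//B3LYP-D3(BJ)/def2-SVP in the gas phase came out 1.0 kcal/mol too low, which counts as a hit. Beyond the saddle point we write down a -19.8 kcal/mol reaction energy in electronic energy between the minima at the two ends of the path at B3LYP-D3(BJ)/def2-TZVP//B3LYP-D3(BJ)/def2-SVP in the gas phase.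

What does the saddle point ask of each partner? The electronic distortion energy of partner B at B3LYP-D3(BJ)/def2-SVP in the gas phase, 11.9 kcal/mol, is larger than that of partner A, 8.8 kcal/mol. Beside these two costs we write an electronic interaction energy of -14.9 kcal/mol between the two distorted partners at the transition state at B3LYP-D3(BJ)/def2-SVP in the gas phase.

Let us also put up the frontier orbitals. We start with the HOMO of partner A at -6.4 eV at B3LYP-D3(BJ)/def2-SVP and the LUMO of partner A at -2.1 eV at B3LYP-D3(BJ)/def2-SVP. Next to them go the HOMO of partner B at -7.5 eV at B3LYP-D3(BJ)/def2-SVP and the LUMO of partner B at -0.3 eV at B3LYP-D3(BJ)/def2-SVP. Across the two partners, the gap from the HOMO of partner B to the LUMO of partner A at B3LYP-D3(BJ)/def2-SVP, 5.4 eV, is smaller than the gap from the HOMO of partner A to the LUMO of partner B at B3LYP-D3(BJ)/def2-SVP, 6.1 eV.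

Now for the geometry of the saddle point, where the new ring takes shape. The optimised structure has N4-C6 measuring 2.06 Å at the transition state, and the forecast of 2.15 Å for N4-C6 came out 0.09 Å too long, which counts as a hit. On the side of the substituted carbon, the saddle point has N7-C3 measuring 2.20 Å. The forecast of 2.45 Å for N7-C3 came out 0.25 Å too long. For comparison, the closed ring has N7-C3 measuring 1.48 Å at the product end of the path and N4-C6 measuring 1.46 Å.

Lengths are one measure, and we want a second. By bond order is meant the Wiberg bond order in the IAO basis, by charge the IAO charge, at B3LYP-D3(BJ)/def2-SVP. The forming bonds carry a bond order of 0.35 for N7-C3 at the transition state and a bond order of 0.40 for N4-C6. Inside the two partners we find a bond order of 1.33 for N7-N8 and a bond order of 1.45 for C3-C6. Charge passes between the molecules as well: partner B has given up 0.03 e of charge at the transition state, and partner A has taken up 0.03 e of charge at the transition state.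

How far along is the saddle point, then? N7-C3 has covered 36% of the way to its product bond order at the transition state, and N4-C6 has covered 41% of the way to its product bond order. N4-C6 and N7-C3 are about equally far along at the transition state, with a synchronicity of 0.95 at the transition state. The two forming bonds have made 38% of their change in bond order on average at the transition state. The blind forecast that the transition state would be central does not hold: the saddle point is early. On the same geometries the more reliable ωB97M-V/def2-TZVP gives this step a reaction energy of -30.6 kcal/mol.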